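Which nitrogen of the azide ends up on the methyl-bearing carbon of the ring alkene?

I start with the partners. `COC[N:3]=[N+:1]=[N-:4]` is the azide. N3 carries the methoxymethyl group, N1 is the central nitrogen and N4 is the terminal nitrogen. N3 and N4 are different ends: N3 has a carbon substituent, and N4 is bonded to N1 alone. `C[C:2]1=[CH:6]C1` is the cyclopropene. C2 carries the methyl group, C6 carries a hydrogen, and the two share the double bond of the three-membered ring. These two carbons are different ends as well.

Each nitrogen end has to bond to one alkene carbon. I count two ways to pair them, and I write both down.

The methyl-bearing carbon at terminal nitrogen path is `COC[N:3]=[N+:1]=[N-:4].C[C:2]1=[CH:6]C1>>COC[N:3]1[N:1]=[N:4][C@:2]2(C)C[C@H:6]12`. Here N3-C6 and N4-C2 are the new bonds, and the product is `COCN1N=N[C@]2(C)C[C@H]12`.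

The methyl-bearing carbon at substituted nitrogen path is `COC[N:3]=[N+:1]=[N-:4].C[C:2]1=[CH:6]C1>>COC[N:3]1[N:1]=[N:4][C@H:6]2C[C@@:2]12C`. Here N3-C2 and N4-C6 are the new bonds, and the product is `COCN1N=N[C@H]2C[C@]21C`.

On both paths C2-C6 drops to a single bond and N3-N1 drops to a single bond. Both products keep the three-membered ring and gain a five-membered ring made of N3, N1, N4, C2 and C6. The methyl-bearing C2 is bonded to N4 on one path and to N3 on the other. That is the whole fork.

So I have three things to settle. How long are the new bonds at each saddle point? How high is each barrier? How evenly do the two new bonds develop on each path?

I take the pairing of N3 with C6 and go to its saddle point. The reacting atoms form a ring of five atoms there. The optimised structure has N3-C6 at 2.25 Å and N4-C2 at 2.23 Å at the transition state of the methyl-bearing carbon at terminal nitrogen path. I want a gauge for the new bonds, and bond orders are Wiberg bond orders in the IAO basis, at B3LYP-D3(BJ)/def2-SVP. On that gauge, the two forming bonds have made 25% of their change in bond order on average at the transition state of the methyl-bearing carbon at terminal nitrogen path.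

Now the pairing of N3 with C2. The reacting atoms again form a ring of five atoms. Here the calculation finds N3-C2 at 2.27 Å and N4-C6 at 2.21 Å at the transition state of the methyl-bearing carbon at substituted nitrogen path. I apply the same gauge: the two forming bonds have made 25% of their change in bond order on average.

Both paths begin from `COCN=[N+]=[N-]` and `CC1=CC1`. Now I need energies, and energies are given in electronic energy at ωB97M-V/def2-TZVP//B3LYP-D3(BJ)/def2-SVP in the gas phase, unless something else is named, and a barrier is counted from the separated molecules. In the calculation, each path has its barrier: the barrier in electronic energy above the separated molecules at ωB97M-V/def2-TZVP//B3LYP-D3(BJ)/def2-SVP in the gas phase on the methyl-bearing carbon at terminal nitrogen path, 15.6 kcal/mol, and that on the methyl-bearing carbon at substituted nitrogen path, 15.2 kcal/mol, are about the same.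

Do these two barriers separate the pairings? The barrier in electronic energy above the separated molecules at ωB97M-V/def2-TZVP//B3LYP-D3(BJ)/def2-SVP in the gas phase of the methyl-bearing carbon at substituted nitrogen path and that of the methyl-bearing carbon at terminal nitrogen path lie 0.4 kcal/mol apart, which counts as about the same. For the verdict, the methyl-bearing carbon at substituted nitrogen path and the methyl-bearing carbon at terminal nitrogen path lie too close to name a winner.

What sets the two saddle points apart? I go through it one question at a time. How much bond change has each path made? The mean share of their change in bond order that the two forming bonds have made at the transition state of the methyl-bearing carbon at terminal nitrogen path, 25%, and that at the transition state of the methyl-bearing carbon at substituted nitrogen path, 25%, are about the same. Where do the saddle points stand along their paths? The transition state is early in both paths.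

How evenly do the new bonds develop? The synchronicity at the transition state of the methyl-bearing carbon at substituted nitrogen path, 0.93, is smaller than that at the transition state of the methyl-bearing carbon at terminal nitrogen path, 0.99. I look at each pair in turn. For the pairing of N3 with C6, N4-C2 and N3-C6 are about equally far along at the transition state of the methyl-bearing carbon at terminal nitrogen path. For the pairing of N3 with C2, N4-C6 at the transition state of the methyl-bearing carbon at substituted nitrogen path, 2.21 Å, is shorter than N3-C2, 2.27 Å.

What about the two products, once relaxed? The reaction energy in electronic energy between the separate, relaxed molecules of the two sides at ωB97M-V/def2-TZVP//B3LYP-D3(BJ)/def2-SVP in the gas phase on the methyl-bearing carbon at terminal nitrogen path, -56.7 kcal/mol, and that on the methyl-bearing carbon at substituted nitrogen path, -56.1 kcal/mol, are about the same.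

One check remains on the barriers: the barrier in electronic energy above the separated molecules at B3LYP-D3(BJ)/def2-SVP in the gas phase on the methyl-bearing carbon at terminal nitrogen path, 9.9 kcal/mol, and that on the methyl-bearing carbon at substituted nitrogen path, 9.4 kcal/mol, are about the same.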